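Two amino groups and a hydrazinyl group sit on the carbon-carbon double bond of the reactant, and an imine carbon sits next to that bond: `[H]/N=[CH:6]/[C:5](=[C:3](\N)NN)[NH2:8]>>[H]/N=[CH:6]/[C:3](N)(NN)[C-:5]=[NH2+:8]`. The steps of one class all share one pattern of changing bonds between the same elements; in this step a carbon-carbon bond forms, a carbon-carbon bond breaks, a carbon-nitrogen single bond becomes a double bond and a carbon-carbon double bond becomes a single bond; the members are steps that start from one molecule, taken from a public data set and computed anew. In the steps of one class the same bonds change and the same ones share an atom; the members have at most 10 non-hydrogen atoms. The reactant is an open chain of three carbons, in the sequence C6, C5, C3, and it carries five nitrogens. C3 and C5 are the two ends of the double bond. C3 bears an amino group and a hydrazinyl group. C5 bears the amino nitrogen N8 and C6, and it has no hydrogen. C6 is the imine carbon, with one hydrogen and a double bond to its own nitrogen. N8 has two hydrogens as drawn. The neighbour of C6 changes in this step: the new bond C3-C6 forms and C5-C6 breaks. In the same step, C3-C5 drops to a single bond and C5-N8 rises to a double bond. At the saddle point, C3, C5 and C6 form a ring of three atoms, and N8 lies outside it. In the product, `[H]/N=[CH:6]/[C:3](N)([C-:5]=[NH2+:8])NN`, C3 stands in the middle of the chain and bears C5, C6, the amino group and the hydrazinyl group. C5 now has C3 and N8 as its two neighbours and a formal negative charge, and N8 has a formal positive charge. In this class one molecule passes through the saddle point; its barriers here are measured from the minimum at the reactant end of the path, at B3LYP-D3(BJ)/def2-SVP, on that level's own geometries and harmonic frequencies, the gas ideal at 1 atm, 298.15 K. Three terms lead from the electronic barrier to the free energy of activation: zero-point energy, thermal enthalpy, and minus the temperature times the entropy, each as a change. This step has an electronic barrier of 65.1 kcal/mol; in free energy it stands at 63.6 kcal/mol: a correction of -1.5 kcal/mol. Over 110 counted steps of the class: a median correction of -1.6 kcal/mol, -2.5 kcal/mol to -0.8 kcal/mol for four in five; this step's correction lies inside that range. To estimate a further step of this class, take 1.6 kcal/mol off its electronic barrier and expect to be within 0.9 kcal/mol, as for at least four in five counted steps. The rule's answer for this step is 63.5 kcal/mol, the calculated barrier 63.6 kcal/mol; they part by 0.1 kcal/mol: inside the margin.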